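Both paths start from the same pair, the bromide ion `[Br-:2]` and the secondary bromide `C[C@H:6]([CH3:9])[Br:8]`. As drawn, C6 carries the leaving bromine Br8, one hydrogen and two methyl groups. C9 is the carbon of one of these methyl groups, and H9 is one of its hydrogens. The incoming anion Br2 and the leaving atom Br8 are the same element.

The fork lies in the atom that Br2 approaches. In the anti elimination, written `[Br-:2].C[C@H:6]([CH3:9])[Br:8]>>[BrH:2].C[CH:6]=[CH2:9].[Br-:8]`, Br2-H9 forms, H9-C9 breaks and C6-Br8 breaks, while C9-C6 rises to a double bond; the product side holds `Br`, `C=CC` and `[Br-]`. In the substitution at a secondary carbon, written `[Br-:2].C[CH:6](C)[Br:8]>>C[CH:6](C)[Br:2].[Br-:8]`, Br2-C6 forms and C6-Br8 breaks, and the product side holds the same two species as the reactant side, with the two bromines exchanged.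

From the structures alone, the forecaster reasoned that a big, soft and weakly basic anion should bond readily to carbon. It reasoned that such an anion would be poorly suited to pulling off a proton. The forecaster argued that the elimination would have to break a strong bond from carbon to hydrogen along with the bond to the leaving bromine, and that the new bond from bromine to hydrogen would repay little of this. The forecaster thought that the two methyl groups on the attacked carbon would hamper the backside approach, and that a methyl group on the developing double bond would help the elimination somewhat. It judged that these effects would weigh little against the mismatch of the base. The forecaster also expected that the substitution transition state would keep its charge spread over two bromines. The forecaster expected that the substitution would have the clearly lower barrier, and that a gap would separate it from the elimination.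

For the energies a convention is needed: what follows is electronic energy at ωB97M-V/def2-TZVP on geometries from B3LYP-D3(BJ)/ma-def2-SVP (with p functions on hydrogen) in a conductor-like polarizable continuum model of acetonitrile wherever nothing else is named, with each barrier counted from the separated molecules; the geometries were optimised in that medium too. As to which path lies below the other, the blind forecast that the substitution at a secondary carbon path would have the lower barrier holds: the barrier in electronic energy above the separated molecules at ωB97M-V/def2-TZVP//B3LYP-D3(BJ)/ma-def2-SVP (with p functions on hydrogen) in a conductor-like polarizable continuum model of acetonitrile on the substitution at a secondary carbon path, 19.9 kcal/mol, is lower than that on the anti elimination path, 28.7 kcal/mol. The blind forecast of 7.0 kcal/mol for the gap by which the substitution at a secondary carbon path would lie below the other, both barriers taken in electronic energy above the separated molecules at ωB97M-V/def2-TZVP//B3LYP-D3(BJ)/ma-def2-SVP (with p functions on hydrogen) in a conductor-like polarizable continuum model of acetonitrile, came out 1.8 kcal/mol too small, which counts as a hit.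

The gap between the two saddle points comes directly from the calculation: the barrier in electronic energy above the separated molecules at ωB97M-V/def2-TZVP//B3LYP-D3(BJ)/ma-def2-SVP (with p functions on hydrogen) in a conductor-like polarizable continuum model of acetonitrile of the substitution at a secondary carbon path lies 8.8 kcal/mol below that of the anti elimination path. On the strength of these barriers, the substitution at a secondary carbon path is favoured over the anti elimination path, of the paths computed. The two sides of each reaction can be set against each other as well: the reaction energy in electronic energy between the separate, relaxed molecules of the two sides at ωB97M-V/def2-TZVP//B3LYP-D3(BJ)/ma-def2-SVP (with p functions on hydrogen) in a conductor-like polarizable continuum model of acetonitrile on the anti elimination path, 23.1 kcal/mol, is higher than that on the substitution at a secondary carbon path, 0.0 kcal/mol.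

What sets the two transition states apart is a matter of how far each bond has changed, and here the bond orders are of Wiberg's kind, in the IAO basis, at B3LYP-D3(BJ)/ma-def2-SVP (with p functions on hydrogen). Take the elimination. In its optimised saddle point C6-Br8 has covered 96% of the way to its product bond order at the transition state of the anti elimination path, whereas H9-C9 has covered 56% of the way to its product bond order. For the new bond to hydrogen, Br2-H9 has covered 47% of the way to its product bond order. The sequence is stated as follows: C6-Br8 is further along than H9-C9 at the transition state of the anti elimination path, and at the transition state of the anti elimination path, Br2-H9 is less advanced than C6-Br8. Over all three bonds, on average the three forming and breaking bonds stand at 66% of their change in bond order at the transition state of the anti elimination path, and the transition state of the anti elimination path is late.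

Now the substitution, where only two bonds are in play. There Br2-C6 has covered 31% of the way to its product bond order at the transition state of the substitution at a secondary carbon path, and C6-Br8 has covered 68% of the way to its product bond order. Accordingly, at the transition state of the substitution at a secondary carbon path, C6-Br8 is further along than Br2-C6. For the pair of bonds, on average the two forming and breaking bonds stand at 50% of their change in bond order at the transition state of the substitution at a secondary carbon path, and the transition state of the substitution at a secondary carbon path is central.

One measure places the two saddle points side by side: the synchronicity at the transition state of the substitution at a secondary carbon path, 0.63, is smaller than that at the transition state of the anti elimination path, 0.78.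

A final question is how the two barriers stand at the level of the geometries themselves, and there the barrier in electronic energy above the separated molecules at B3LYP-D3(BJ)/ma-def2-SVP (with p functions on hydrogen) in a conductor-like polarizable continuum model of acetonitrile on the anti elimination path, 22.9 kcal/mol, is higher than that on the substitution at a secondary carbon path, 15.6 kcal/mol.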